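`C/[C:6]([CH3:5])=[CH:1]/[CH:9]=[N:4]/C(F)F>>C[C:6](=[CH2:5])/[CH:1]=[CH:9]\[NH:4]C(F)F`

`C/[C:6]([CH3:5])=[CH:1]/[CH:9]=[N:4]/C1CC1>>C[C:6](=[CH2:5])/[CH:1]=[CH:9]\[NH:4]C1CC1`

The two reactions drawn here belong to one class: read from left to right, each is a [1,5] sigmatropic shift of hydrogen from a methyl group, cis to the imine carbon and facing the lone pair of nitrogen, to the nitrogen of a 1-azadiene, giving a dienamine.

The single change between the two structures is the group on N4: the difluoromethyl member carries a difluoromethyl group there, and the cyclopropyl member a cyclopropyl group. Each reactant is an azadiene in which N4 is doubly bonded to C9, C9 is singly bonded to C1, and C1 is doubly bonded to C6, which bears two methyl groups, one of them C5. In both reactions the H5-N4 bond forms and the H5-C5 bond breaks, so H5 passes from C5 to N4. In the same step C5-C6 rises to a double bond, C6-C1 drops to a single bond, C1-C9 rises to a double bond and C9-N4 drops to a single bond. The changed group is bonded directly to N4, an atom on which a bond forms. The products are dienamines with C5 as a methylene end on C6 and with the former H5 on N4 beside the unchanged group.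

The numbers compared are barriers at B3LYP-D3(BJ)/def2-SVP in the gas phase; both kinds of energy are asked on one set of geometries, optimised at B3LYP-D3(BJ)/def2-SVP, with the harmonic frequencies from there; no lower barrier is named where the two lie within 1.0 kcal/mol; the zero of both barriers is the reactant at its lowest located minimum; the free energies are for 298.15 K, each molecule taken as an ideal gas at 1 atm.

In electronic energy the calculation gives 27.3 kcal/mol for the difluoromethyl member and 28.6 kcal/mol for the cyclopropyl member, a gap of 1.3 kcal/mol with the difluoromethyl member as the lower.

In free energy one finds a barrier of 24.5 kcal/mol for the difluoromethyl member and of 26.4 kcal/mol for the cyclopropyl member, a gap of 1.9 kcal/mol with the difluoromethyl member as the lower.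

From electronic energy to free energy the difluoromethyl member's barrier moves by -2.8 kcal/mol and the cyclopropyl member's by -2.2 kcal/mol; with its sign, as the cyclopropyl member's barrier less the difluoromethyl member's, the gap reads +1.3 kcal/mol and then +1.9 kcal/mol: a move of 0.6 kcal/mol.

Taking the counted pairs of the class together, 59 pairs of 47 reactions, a gap moves by 0.4 kcal/mol in the median where a barrier moves by 1.9 kcal/mol (sizes alone), and by 0.9 kcal/mol or less in eight pairs of ten; of the 44 pairs whose gap is called in electronic energy, the order is kept in free energy by 44, turned round by none and too close to call for none; this pair is one of those counted.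

Should a further pair of this class come up, the gap in electronic energy carries over to free energy as it is, within 0.9 kcal/mol in eight cases of ten; against a gap's 0.4 kcal/mol, a barrier's own median move is 1.9 kcal/mol: twice as much or more; how true the harmonic treatment is lies outside these numbers.

This pair's gap moves by 0.6 kcal/mol, within the 0.9 kcal/mol that eight of ten keep; and the order stands: the lower barrier is the difluoromethyl member's in electronic energy and in free energy.

How often such an estimate holds was counted on some computed cases of the class; for further cases it may hold less often.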